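On seeing the structures, the forecaster thought of a dipole running from carbon through sulfur to oxygen and of an alkyne carrying two strong withdrawing groups. Let us put on the board what it was looking at: `C/[CH:7]=[S+:9]/[O-:3].COC(=O)[C:6]#[C:4]C(F)(F)F>>COC(=O)[C:6]1=[C:4](C(F)(F)F)[C@H:7](C)[S:9][O:3]1`.

The step drawn here, read from left to right, is a 1,3-dipolar cycloaddition of a sulfine (a thiocarbonyl oxide) to an alkyne.

Partner A is `C/[CH:7]=[S+:9]/[O-:3]`, which bears O3, C7 and S9, and partner B is `COC(=O)[C:6]#[C:4]C(F)(F)F`, which bears C4 and C6. We read the left side atom by atom. C7 carries a methyl group and is doubly bonded to S9, and S9 holds O3. Along the triple bond, C6 bears the ester group and C4 bears the trifluoromethyl group. On the right we read a ring of five atoms: O3, C6, C4, C7 and S9. So C7-C4 forms, O3-C6 forms and C7-S9 drops to a single bond. The triple bond between C4 and C6 is drawn as a double bond in the ring.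

Now let us follow the forecaster's argument. The forecaster reasoned that the highest occupied orbital of partner A would be largest on C7 and would donate into the empty orbital of partner B. That empty orbital was expected to lean toward C4. The forecaster inferred that C7-C4 should run ahead of O3-C6. It pictured a tight carbon-carbon contact and a clearly looser carbon-oxygen contact at the saddle point. For the height of the barrier, the forecaster argued that the activated alkyne should help and that losing the alkyne's linearity should cost something. The forecaster judged that the saddle point would be central, since one bond should be well along while the other would be only beginning.

With that on the board, we turn to the calculation. What does the route from left to right look like? The path has a single stage.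

We start with the geometry of the saddle point. The optimised structure has a C7-C4 distance of 2.22 Å at the transition state. The forecast of 2.20 Å for C7-C4 is 0.02 Å shorter than the calculated value and counts as a hit. The second new bond appears with an O3-C6 distance of 2.15 Å. The forecast of 2.55 Å for O3-C6 is 0.40 Å longer than the calculated value. For comparison, the ring at the other end of the path carries a C7-C4 distance of 1.52 Å at the product end of the path and an O3-C6 distance of 1.35 Å.

How high is the climb to that structure? Unless something else is named, an energy here is an electronic energy at B3LYP-D3(BJ)/def2-TZVP on geometries from B3LYP-D3(BJ)/def2-SVP in the gas phase, and a barrier is counted from the separated molecules. The two molecules face a 12.4 kcal/mol barrier in electronic energy above the separated molecules at B3LYP-D3(BJ)/def2-TZVP//B3LYP-D3(BJ)/def2-SVP in the gas phase. The blind forecast of 13.0 kcal/mol for the barrier in electronic energy above the separated molecules at B3LYP-D3(BJ)/def2-TZVP//B3LYP-D3(BJ)/def2-SVP in the gas phase lies 0.6 kcal/mol over the calculated value and counts as a hit. For the step as a whole, the calculation finds a reaction energy in electronic energy between the separate, relaxed molecules of the two sides at B3LYP-D3(BJ)/def2-TZVP//B3LYP-D3(BJ)/def2-SVP in the gas phase that comes to -50.0 kcal/mol.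

We turn from energies to the bonding itself. The charges are IAO charges and the bond orders are of Wiberg's kind, in the IAO basis, at B3LYP-D3(BJ)/def2-SVP. The two new bonds stand at a C7-C4 bond order of 0.34 at the transition state and an O3-C6 bond order of 0.28. The other three changing bonds carry a C7-S9 bond order of 1.35, a C4-C6 bond order of 2.38 and an S9-O3 bond order of 1.18. Between the two molecules, partner A has given up 0.09 e of charge at the transition state, and partner B has taken up 0.09 e of charge at the transition state.

Now we set the new bonds against the product. C7-C4 has covered 34% of the way to its product bond order at the transition state, and O3-C6 has covered 25% of the way to its product bond order. On average the two forming bonds stand at 29% of their change in bond order. The blind forecast that the transition state would be central does not hold: the saddle point is early.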